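`C1C[C:1]([CH:3]=[CH2:4])=[CH:5]C1.O=C[CH:2]=[CH2:7]`

Both reactions start from the same diene, `[CH2:4]=[CH:3][C:1]1=[CH:5]CCC1`, and both join it to an alkene partner through the same pair of new bonds. In the diene, C4 is the methylene end of the vinyl group, C3 is joined to the ring carbon C1, and C1 is double-bonded to the ring carbon C5. In the partner, C7 is the methylene end and C2 is the carbon that bears the group. Two bonds form, C4-C7 and C5-C2. C3-C1 rises to a double bond, while C4-C3, C1-C5 and C7-C2 each drop to a single bond. The product holds a new six-membered ring fused to the five-membered one.

One thing differs: the group on C2, formyl in `[CH2:7]=[CH:2]C=O` and nitro in `[CH2:7]=[CH:2][N+](=O)[O-]`. C2 gains a bond in this step, so the change sits directly on a reacting atom. How high is the barrier in each member? And what happens at the transition state, at the bond that C2 forms and at the bond that C7 forms?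

What follows is electronic energy at ωB97M-V/def2-TZVP on geometries from B3LYP-D3(BJ)/def2-SVP in the gas phase wherever nothing else is named, with each barrier counted from the separated molecules. For the step as a whole, from the formyl member to the nitro member the barrier in electronic energy above the separated molecules at ωB97M-V/def2-TZVP//B3LYP-D3(BJ)/def2-SVP in the gas phase goes down by 2.5 kcal/mol, from 14.7 kcal/mol to 12.2 kcal/mol.

Now the two transition states. In each, the reacting atoms form a ring of six atoms and the shape is endo; the formyl member is also s-cis. Bond orders are Wiberg bond orders in the IAO basis and charges are IAO charges, at B3LYP-D3(BJ)/def2-SVP. The group stands on C2. The bond to ask about next is C5-C2: how long is it in each member, set against C4-C7? Taken in turn, C4-C7 at the transition state of the formyl member, 2.03 Å, is shorter than C5-C2, 2.63 Å, and C4-C7 at the transition state of the nitro member, 2.03 Å, is shorter than C5-C2, 2.63 Å. As for how far each bond has come, C4-C7 is further along than C5-C2 at the transition state of the formyl member, and C4-C7 is further along than C5-C2 at the transition state of the nitro member. Across the pair, the two members are about the same in the C4-C7 distance, the C5-C2 distance, the charge on C4, the charge on C5 and the charge on C7, all at the transition state.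

And the charge on C2, the atom that carries the group? The charge on C2 at the transition state of the formyl member, -0.21 e, is more negative than that at the transition state of the nitro member, -0.13 e.

Where on the path do these structures stand? The transition state is early in both members. And where does the step end? The reaction energy in electronic energy between the separate, relaxed molecules of the two sides at ωB97M-V/def2-TZVP//B3LYP-D3(BJ)/def2-SVP in the gas phase for the nitro member, -47.9 kcal/mol, is lower than that for the formyl member, -41.7 kcal/mol.

Finally, for the pair of barriers, the barrier in electronic energy above the separated molecules at B3LYP-D3(BJ)/def2-SVP in the gas phase for the formyl member, 6.9 kcal/mol, is higher than that for the nitro member, 2.8 kcal/mol.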